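`C[B@@H-:1](c1c(F)c(F)c(F)c(F)c1F)[N+:7](C)=[CH2:9]`

Fixed in both reactions: a boron B1 carrying a methyl group and a hydrogen H1, bonded to a nitrogen N7. N7 carries a methyl group of its own and is double-bonded to the methylene carbon C9. As drawn, boron has the negative formal charge and nitrogen the positive one. The pentafluorophenyl member, with labels: `C[B@@H-:1](c1c(F)c(F)c(F)c(F)c1F)[N+:7](C)=[CH2:9]>>C[B:1](c1c(F)c(F)c(F)c(F)c1F)[N:7](C)[CH3:9]`. The cyanomethyl member: `C[B@H-:1](CC#N)[N+:7](C)=[CH2:9]>>C[B:1](CC#N)[N:7](C)[CH3:9]`.

Reading the drawings, H1 moves from B1 to C9 within the molecule: H1-C9 forms, B1-H1 breaks, and C9-N7 drops to a single bond. Both products have a three-coordinate boron, and N7 ends up with two methyl groups.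

The one change is the second carbon group on B1: pentafluorophenyl in one member, cyanomethyl in the other. It sits directly on B1, the atom whose bond to H1 breaks. Open questions for these notes: how high is each barrier, what happens at boron at the saddle point, and where does each step end?

Convention for everything below: the setting, unless another is named: electronic energy, ωB97M-V/def2-TZVP//B3LYP-D3(BJ)/def2-SVP, the gas phase, with a barrier measured from the minimum at the reactant end of the path. On the barriers, from the cyanomethyl member to the pentafluorophenyl member the barrier in electronic energy above the minimum at the reactant end of the path at ωB97M-V/def2-TZVP//B3LYP-D3(BJ)/def2-SVP in the gas phase goes down by 2.2 kcal/mol, from 30.7 kcal/mol to 28.5 kcal/mol.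

Now the two saddle points. Charges are IAO charges and bond orders are Wiberg bond orders in the IAO basis, at B3LYP-D3(BJ)/def2-SVP. On position along the path, the transition state is early in both members. The varied group stands on B1, so the bond to ask about next is B1-H1, and then H1-C9. How far has each come, and how evenly do they change? The two members are about the same in the mean share of their change in bond order that the two forming and breaking bonds have made, the charge on H1, the charge on C9 and the synchronicity, all at the transition state.

What about boron itself, the atom carrying the group? Here, the charge on B1 at the transition state of the pentafluorophenyl member, 0.04 e, is more negative than that at the transition state of the cyanomethyl member, 0.07 e.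

Where does each step end? For the two products, the reaction energy in electronic energy between the minima at the two ends of the path at ωB97M-V/def2-TZVP//B3LYP-D3(BJ)/def2-SVP in the gas phase for the pentafluorophenyl member, -31.9 kcal/mol, is lower than that for the cyanomethyl member, -27.7 kcal/mol.

Last check, the barriers on the level used for the geometries. The cyanomethyl member has a barrier for the cyanomethyl member of 31.3 kcal/mol in electronic energy above the minimum at the reactant end of the path at B3LYP-D3(BJ)/def2-SVP in the gas phase. Next to it, the pentafluorophenyl member has a barrier for the pentafluorophenyl member of 29.4 kcal/mol in electronic energy above the minimum at the reactant end of the path at B3LYP-D3(BJ)/def2-SVP in the gas phase.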